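`CC(C)/[CH:4]=[S+:6]/[O-:1].C/[CH:8]=[CH:7]\C=O`

We start at the whiteboard with the five reacting atoms that form a ring at the saddle point, C4, S6, O1, C8 and C7, and we write the whole reaction out: `CC(C)/[CH:4]=[S+:6]/[O-:1].C/[CH:8]=[CH:7]\C=O>>CC(C)[C@H:4]1[S:6][O:1][C@H:8](C)[C@@H:7]1C=O`. As drawn, from left to right, this step is a 1,3-dipolar cycloaddition of a sulfine (a thiocarbonyl oxide) to an alkene.

Let us read the left side slowly. In the sulfine, C4 carries the isopropyl group and one hydrogen, and a double bond joins it to S6. S6 carries O1, with the formal positive charge on S6 and the formal negative charge on O1. In the alkene, a double bond joins C7 and C8; C8 carries a methyl group and C7 carries the aldehyde group. Now the right side. C4-C7 is a new bond, and O1-C8 is a new bond, so two bonds form. C4-S6 drops to a single bond, and C7-C8 drops to a single bond. Each of the three groups stays on its own carbon, and the formal charges are gone.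

So much for the drawing; now for the energies. The saddle point and the minima on both sides are optimised at B3LYP-D3(BJ)/def2-SVP, and every other level is a single point on those geometries. What follows is electronic energy at B3LYP-D3(BJ)/def2-SVP in the gas phase wherever nothing else is named, with each barrier counted from the separated molecules. We have three questions on the board. How high is the barrier at each level? How far apart do the numbers lie from one level to the next? And what is the reaction energy at each?

We take the shifts first, each counted from the geometry's own level. In the calculation, going from B3LYP-D3(BJ)/def2-SVP to B3LYP/6-31G(d)//B3LYP-D3(BJ)/def2-SVP, in electronic energy in the gas phase, raises the barrier, counted from the separated molecules, by 10.5 kcal/mol. For the next single point, going from B3LYP-D3(BJ)/def2-SVP to M06-2X/6-311+G(d,p)//B3LYP-D3(BJ)/def2-SVP, in electronic energy in the gas phase, raises the barrier, counted from the separated molecules, by 3.7 kcal/mol. The following single point keeps that basis set, and going from B3LYP-D3(BJ)/def2-SVP to ωB97X-D/6-311+G(d,p)//B3LYP-D3(BJ)/def2-SVP, in electronic energy in the gas phase, raises the barrier, counted from the separated molecules, by 7.3 kcal/mol. For the fourth single point, going from B3LYP-D3(BJ)/def2-SVP to ωB97M-V/def2-TZVP//B3LYP-D3(BJ)/def2-SVP, in electronic energy in the gas phase, raises the barrier, counted from the separated molecules, by 10.6 kcal/mol.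

Now we write up the barriers themselves, in the same order, beginning with the geometry's own level. The calculation gives a 3.7 kcal/mol barrier in electronic energy above the separated molecules at B3LYP-D3(BJ)/def2-SVP in the gas phase. Then comes a 14.2 kcal/mol barrier in electronic energy above the separated molecules at B3LYP/6-31G(d)//B3LYP-D3(BJ)/def2-SVP in the gas phase. Next on the board stands a 7.4 kcal/mol barrier in electronic energy above the separated molecules at M06-2X/6-311+G(d,p)//B3LYP-D3(BJ)/def2-SVP in the gas phase. The following single point yields an 11.0 kcal/mol barrier in electronic energy above the separated molecules at ωB97X-D/6-311+G(d,p)//B3LYP-D3(BJ)/def2-SVP in the gas phase. The fourth brings a 14.3 kcal/mol barrier in electronic energy above the separated molecules at ωB97M-V/def2-TZVP//B3LYP-D3(BJ)/def2-SVP in the gas phase.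

That leaves the right side of the reaction set against the left, in the same order once again. We begin with a -41.8 kcal/mol reaction energy in electronic energy between the separate, relaxed molecules of the two sides at B3LYP-D3(BJ)/def2-SVP in the gas phase. Then comes a -29.9 kcal/mol reaction energy in electronic energy between the separate, relaxed molecules of the two sides at B3LYP/6-31G(d)//B3LYP-D3(BJ)/def2-SVP in the gas phase. Next on the board stands a -45.8 kcal/mol reaction energy in electronic energy between the separate, relaxed molecules of the two sides at M06-2X/6-311+G(d,p)//B3LYP-D3(BJ)/def2-SVP in the gas phase. The following single point yields a -40.6 kcal/mol reaction energy in electronic energy between the separate, relaxed molecules of the two sides at ωB97X-D/6-311+G(d,p)//B3LYP-D3(BJ)/def2-SVP in the gas phase. The fourth brings a -34.8 kcal/mol reaction energy in electronic energy between the separate, relaxed molecules of the two sides at ωB97M-V/def2-TZVP//B3LYP-D3(BJ)/def2-SVP in the gas phase.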